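Notes to self on the four-ring closure between an alkene and a cyclic imine. The forecaster could see the drawn structures, the list of bonds that change, the level and the medium. It could not see a single length, bond order or energy from the calculation. The whole step, with labels, is `CC1(N)C[N:4]=[CH:1]1.C[CH:8]=[CH2:5]>>CC1(N)C[N:4]2[CH:1]1[CH2:5][CH:8]2C`.

What the drawings say. To fix the names, partner A is `[CH2:5]=[CH:8]C`, which bears C5 and C8, and partner B is `CC1(N)[CH:1]=[N:4]C1`, which bears C1 and N4. Partner B is a four-membered ring that holds a carbon-nitrogen double bond, and the ring carbon next to C1 carries a methyl group and an amino group. Partner A has a methylene end, C5, and a methyl group on C8. C1-C5 forms and C8-N4 forms. In the product the old ring is still there and a second four-membered ring shares an edge with it.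

Now the forecast, retold briefly. The forecaster reasoned that two double bonds meeting side by side make an orbitally disfavoured closure, and it reasoned that the climb should therefore exceed that of a six-electron cycloaddition. It also expected no help from ring opening, since the product would keep the old ring and add a new one. On the lengths, the forecaster argued that C1 should be the electrophilic end of the imine bond and that C5 should be the more exposed and more nucleophilic end of the alkene. The forecaster thought that the methyl group would push electron density toward C5, and that any positive charge on the alkene side would sit better on C8. From this it expected C1-C5 to be the shorter contact at the saddle point, with C8-N4 expected to be still long. Weighing one advanced bond against one trailing bond, the forecaster concluded that the transition state should be central along the path.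

On to the geometry of the saddle point, where the reacting atoms form a ring of four atoms. The optimised structure has C1-C5 measuring 2.06 Å at the transition state. For this contact, the forecast of 2.05 Å for C1-C5 was 0.01 Å too short, which counts as a hit. The carbon-nitrogen contact comes next, and the same structure shows C8-N4 measuring 2.11 Å. The forecast of 2.45 Å for C8-N4 was 0.34 Å too long. For reference, the path ends with C1-C5 measuring 1.55 Å at the product end of the path and C8-N4 measuring 1.50 Å.

How far have the bonds come? A convention is needed here: the charges are IAO charges and the bond orders are of Wiberg's kind, in the IAO basis, at B3LYP-D3(BJ)/def2-SVP. By that measure, C1-C5 has covered 38% of the way to its product bond order at the transition state, and C8-N4 has covered 29% of the way to its product bond order. The other two bonds of the ring come out with a C8-C5 bond order of 1.24 and a C1-N4 bond order of 1.23. Over both new bonds, the two forming bonds have made 34% of their change in bond order on average. On where the saddle point lies: the blind forecast that the transition state would be central does not hold: this is an early transition state. I also want to keep a synchronicity of 0.86 at the transition state in these notes, and the fact that along the path the bonds change in one stage. As for electron flow between the partners, partner A has given up 0.14 e of charge at the transition state.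

Last question: how high is the climb? The convention for the energies: what follows is electronic energy at ωB97M-V/def2-TZVP on geometries from B3LYP-D3(BJ)/def2-SVP in the gas phase wherever nothing else is named, with each barrier counted from the separated molecules. Splitting the climb into parts at the geometry level, the 12.2 kcal/mol of electronic energy to distort partner A, the 15.3 kcal/mol of electronic energy to distort partner B and the electronic interaction energy of 33.6 kcal/mol between them add up to the barrier of 61.1 kcal/mol in electronic energy above the separated molecules at B3LYP-D3(BJ)/def2-SVP in the gas phase. The single-point energy on the same geometry yields a barrier of 64.6 kcal/mol in electronic energy above the separated molecules at ωB97M-V/def2-TZVP//B3LYP-D3(BJ)/def2-SVP in the gas phase. Against this value, the blind forecast of 44.0 kcal/mol for the barrier in electronic energy above the separated molecules at ωB97M-V/def2-TZVP//B3LYP-D3(BJ)/def2-SVP in the gas phase was 20.6 kcal/mol too low.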